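The reactant is an open chain in which a vinyl group and an alkyne carbon share a secondary amine nitrogen, while the other alkyne carbon carries a primary amino group. In the product the vinyl group sits on carbon, beside an imine nitrogen and a carbon drawn with a negative charge next to a positively charged terminal nitrogen. The step is `C=[CH:5][NH:4][C:3]#[C:1][NH2:8]>>[H]/[N:4]=[C:3](\[C-:1]=[NH2+:8])[CH:5]=C`. C5-C3 forms and N4-C5 breaks.

Atom by atom, the IAO charge, at B3LYP-D3(BJ)/def2-SVP, in e at the reactant end of the path, then at the transition state, then at the product end: N8 -0.46, -0.34, -0.31; C1 -0.03, -0.10, -0.13; C3 -0.06, 0.05, 0.14; C5 -0.03, 0.00, -0.15; N4 -0.26, -0.35, -0.46.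

N8 is the nitrogen of the terminal amino group, drawn with a positive formal charge in the product, and C3 is the alkyne carbon bonded to the amine nitrogen N4. According to the calculation, on the way to the transition state N8 and C3 have become more positive by 0.12 e and 0.11 e: the two largest such shifts among the labelled atoms. By the transition state about half of the shift in charge on the labelled atoms has taken place.

Bond by bond, the Wiberg order (IAO basis, at B3LYP-D3(BJ)/def2-SVP) at the reactant end of the path, the transition state, the product end: C5-C3 0.01, 0.82, 1.03; N4-C5 1.10, 0.52, 0.03; N8-C1 1.23, 1.52, 1.69; C3-C1 2.51, 1.56, 1.11; N4-C3 1.18, 1.37, 1.78.

C5 is the inner carbon of the vinyl group, bonded to N4 in the reactant and to C3 in the product; at the transition state these three atoms form a ring. In the computed orders, of the bonds that form or break, C5-C3, which forms, has come furthest at the transition state, 79% of its change in bond order, and N4-C5, which breaks, least, 54%. Over the bonds that form or break (C5-C3 and N4-C5), and not over those that only change their order, the synchronicity at the transition state comes to 0.81; at 1 all of them would have gone through the same share of their change in bond order.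

C3 is the atom at which three of the changing bonds end: the new bond to the vinyl carbon, the bond to the neighbouring alkyne carbon C1 and the bond to the nitrogen N4. The Wiberg orders of an atom's own changing bonds, summed at the reactant end of the path, then at the transition state, then at the product end: C3 (C5-C3, C3-C1 and N4-C3): 3.70, 3.75, 3.92, with a value at the transition state that is neither its lowest nor its highest by as much as 0.10.

For the migration of the vinyl group from nitrogen to carbon the calculation gives a barrier in electronic energy above the minimum at the reactant end of the path at ωB97M-V/def2-TZVP//B3LYP-D3(BJ)/def2-SVP in the gas phase that comes to 63.6 kcal/mol.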